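Let us read this step from the structures up: `C=[CH:4]C.[H]/N=[C:1](\C)[N:3](C)N>>C[NH:3]N.[H]/N=[C:1](\C)[C:4](=C)C`. Here partner A is `C=[CH:4]C`, which bears C4 and H4, and partner B is `[H]/N=[C:1](\C)[N:3](C)N`, which bears C1 and N3.

What came to mind at the sight of these structures? The forecaster thought of an exchange around a rhombus of four atoms. It judged this the thermally unfavourable kind of exchange. The drawing itself tells you that C1-C4 and N3-H4 form while C4-H4 and N3-C1 break.

Now look at the hydrogen. H4 sits on C4, a carbon of the double bond. The forecaster reasoned that such a hydrogen would be held tightly. It would also be poorly placed to bridge beside the forming carbon-carbon bond, the forecaster argued.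

What about the other partner? C1 carries a methyl group, an imine nitrogen and N3. The forecaster reasoned that breaking N3-C1 would cost the conjugation of C1 with that imine nitrogen and with the lone pair on N3. Conjugation of the new carbon-carbon bond with the alkene in the product should repay that cost only in part.

Where should the transition state lie, then? Trading a carbon-nitrogen and a carbon-hydrogen bond for a carbon-carbon and a nitrogen-hydrogen bond should come out near thermoneutral. The lost delocalisation might tip it slightly uphill. The forecaster concluded that the transition state would be central.

And the lengths? The forecaster pictured N3-C1 stretched well beyond its normal length. H4 was expected to stand about midway between carbon and nitrogen. The forecaster inferred a figure for the barrier from the four-centre ring, the tightly held hydrogen and the lost conjugation.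

Now you can open the calculation. What does the computed path do to the carbon-nitrogen bond that breaks? It runs from N3-C1 at 1.39 Å at the reactant end of the path to N3-C1 at 1.54 Å at the transition state. The forecast of 2.00 Å for N3-C1 was 0.46 Å too long.

Turn to the hydrogen. The path closes with N3-H4 at 1.02 Å at the product end of the path, and the optimised structure shows N3-H4 at 1.10 Å at the transition state. The forecast of 1.40 Å for N3-H4 was 0.30 Å too long.

Two bonds of the ring of four atoms remain. For the bond that H4 leaves, you see C4-H4 at 1.10 Å at the reactant end of the path, then C4-H4 at 1.78 Å at the transition state. The new carbon-carbon bond comes with C1-C4 at 2.25 Å and C1-C4 at 1.49 Å at the product end of the path.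

Which motion carries the system over the top? The transition state has a single imaginary frequency of 810i cm-1. C4-H4 makes up 82% of the stretching of the four forming and breaking bonds in the imaginary mode, and N3-H4 makes up 15% of the stretching of the four forming and breaking bonds in the imaginary mode.

What does all this cost? One convention comes in here: unless something else is named, an energy here is an electronic energy at ωB97M-V/def2-TZVP on geometries from B3LYP-D3(BJ)/def2-SVP in the gas phase, and a barrier is counted from the separated molecules. The overall step comes with a reaction energy of 4.6 kcal/mol in electronic energy between the separate, relaxed molecules of the two sides at ωB97M-V/def2-TZVP//B3LYP-D3(BJ)/def2-SVP in the gas phase.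

Where is the energy of the climb spent? The 69.2 kcal/mol of electronic energy to distort partner A, the 19.8 kcal/mol of electronic energy to distort partner B and the electronic interaction energy of -16.9 kcal/mol between them add up to the barrier of 72.1 kcal/mol in electronic energy above the separated molecules at B3LYP-D3(BJ)/def2-SVP in the gas phase.

How does the height look across the methods? With the saddle point and the minima on both sides kept as optimised at B3LYP-D3(BJ)/def2-SVP, the barrier in electronic energy above the separated molecules in the gas phase comes to 72.1 kcal/mol at B3LYP-D3(BJ)/def2-SVP, 75.2 kcal/mol at M06-2X/def2-TZVP and 75.1 kcal/mol at ωB97M-V/def2-TZVP. The blind forecast of 70.0 kcal/mol for the barrier in electronic energy above the separated molecules at ωB97M-V/def2-TZVP//B3LYP-D3(BJ)/def2-SVP in the gas phase was 5.1 kcal/mol too low.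

One question is left: how far has the system come at the transition state? You need a definition for that: by bond order is meant the Wiberg bond order in the IAO basis, by charge the IAO charge, at B3LYP-D3(BJ)/def2-SVP.

Begin with the frontier orbitals of the two partners. The gap from the HOMO of partner A to the LUMO of partner B at B3LYP-D3(BJ)/def2-SVP, 8.0 eV, is larger than the gap from the HOMO of partner B to the LUMO of partner A at B3LYP-D3(BJ)/def2-SVP, 6.2 eV. As for the charge itself, partner B has given up 0.17 e of charge at the transition state, and partner A has taken up 0.17 e of charge at the transition state.

Now take the two bonds to the hydrogen: C4-H4 stands at 82% of its change in bond order at the transition state, and N3-H4 stands at 72% of its change in bond order. For the two bonds to C1, C1-C4 stands at 29% of its change in bond order, and N3-C1 stands at 28% of its change in bond order. Along the path C4-H4 and N3-H4 change together, and along the path N3-C1 lags behind N3-H4. On average the four forming and breaking bonds stand at 53% of their change in bond order at the transition state.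

And the position of the saddle point: the blind forecast that the transition state would be central holds: the saddle point is central.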